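`N#C[C@H:1]1[CH:8]=[CH:4][CH:9]=[CH:7]1`

Look at what has to change. H1-C1 breaks and H1-C7 forms: the hydrogen leaves the ring carbon that carries the cyano group and lands on the neighbouring ring carbon. Write the reactant as `N#C[C@H:1]1[CH:8]=[CH:4][CH:9]=[CH:7]1` and the product as `N#C[C:1]1=[CH:8][CH:4]=[CH:9][CH2:7]1`, and read the ring. C1-C8 rises to a double bond, C8-C4 drops to a single bond, C4-C9 rises to a double bond, and C9-C7 drops to a single bond. The two double bonds take new places in the five-membered ring while one hydrogen steps across one ring bond.

How high is the saddle point of this step? And does the answer depend on which kind of energy you quote, and on the level of theory you ask?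

You need a convention. Here it is: what follows is electronic energy at ωB97M-V/def2-TZVP on geometries from B3LYP-D3(BJ)/def2-SVP in the gas phase wherever nothing else is named, with each barrier counted from the reactant at its lowest located minimum. With that fixed, the calculation gives a barrier of 24.7 kcal/mol in electronic energy above the reactant at its lowest located minimum at ωB97M-V/def2-TZVP//B3LYP-D3(BJ)/def2-SVP in the gas phase.

Now walk through the kinds of energy. What does the zero-point energy do? According to the calculation, going from electronic energy to electronic energy with zero-point energy lowers the barrier, counted from the reactant at its lowest located minimum, by 2.2 kcal/mol. Next comes the enthalpy, where the calculation gives a barrier of 22.3 kcal/mol in enthalpy above the reactant at its lowest located minimum at ωB97M-V/def2-TZVP//B3LYP-D3(BJ)/def2-SVP in the gas phase. The free energy of activation is the difference in Gibbs free energy between the transition state and the reactant, thermal and entropic terms included. For this hydrogen shift the calculation gives a barrier of 22.7 kcal/mol in free energy (harmonic, 1 atm) above the reactant at its lowest located minimum at ωB97M-V/def2-TZVP//B3LYP-D3(BJ)/def2-SVP in the gas phase. What if the low modes are treated after Grimme? The calculation finds that going from electronic energy to free energy (low modes after Grimme, 1 atm) lowers the barrier, counted from the reactant at its lowest located minimum, by 2.0 kcal/mol. And the standard state? With it changed, the result is a barrier of 22.7 kcal/mol in free energy (harmonic, 1 M) above the reactant at its lowest located minimum at ωB97M-V/def2-TZVP//B3LYP-D3(BJ)/def2-SVP in the gas phase.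

Now keep the geometry and change the level. In the calculations, the same saddle point gives a barrier in electronic energy above the reactant at its lowest located minimum in the gas phase of 22.7 kcal/mol at B3LYP-D3(BJ)/def2-SVP, 24.2 kcal/mol at B3LYP-D3(BJ)/def2-TZVP, 24.6 kcal/mol at M06-2X/6-31G(d), 21.4 kcal/mol at PBE0-D3(BJ)/def2-TZVP and 24.7 kcal/mol at ωB97M-V/def2-TZVP. Measure each against the geometry's own level. With the same functional, going from B3LYP-D3(BJ)/def2-SVP to B3LYP-D3(BJ)/def2-TZVP//B3LYP-D3(BJ)/def2-SVP, in electronic energy in the gas phase, raises the barrier by 1.5 kcal/mol. For the next one, going from B3LYP-D3(BJ)/def2-SVP to M06-2X/6-31G(d)//B3LYP-D3(BJ)/def2-SVP, in electronic energy in the gas phase, raises the barrier by 1.8 kcal/mol. And for the remaining one, going from B3LYP-D3(BJ)/def2-SVP to PBE0-D3(BJ)/def2-TZVP//B3LYP-D3(BJ)/def2-SVP, in electronic energy in the gas phase, lowers the barrier by 1.4 kcal/mol.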